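Bonds to make, read off `C[N:9]=[N+:1]=[N-:4].CC(=O)O[CH:6]=[CH2:8]>>CC(=O)O[C@H:6]1[N:9](C)[N:1]=[N:4][CH2:8]1`: N9-C6 and N4-C8. As drawn, nothing breaks outright. C6-C8 drops to a single bond, and N9-N1 drops to a single bond. N9 carries the methyl group and N4 is the other end of the azide, with N1 between them. On the alkene, C6 carries the ester oxygen and C8 is the methylene end. Each end of the azide takes one alkene carbon, so a five-membered ring closes, made of N9, N1, N4, C8 and C6. The formal charges on N1 and N4 are gone in the drawn product.

The step drawn here, read from left to right, is a 1,3-dipolar cycloaddition of an azide to an alkene.

At the saddle point the reacting atoms form a ring of five atoms. That saddle point and the minima on both sides were optimised at B3LYP-D3(BJ)/def2-SVP, and every other level here is a single point on those geometries.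

Open questions for later me: how high is the barrier at the level of the geometry, and how far does that number differ on another basis set and with another functional? Does the reaction energy differ from level to level as well?

Start with the level of the geometry. The setting, unless another is named: electronic energy, B3LYP-D3(BJ)/def2-SVP, the gas phase, with a barrier measured from the separated molecules. The calculation has a barrier that comes to 12.2 kcal/mol above the separated molecules, in electronic energy at B3LYP-D3(BJ)/def2-SVP in the gas phase. Beside it stands a reaction energy of -32.3 kcal/mol between the separate, relaxed molecules of the two sides, in electronic energy at B3LYP-D3(BJ)/def2-SVP in the gas phase.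

Next, keep the functional and change the basis set. The barrier now reads as a barrier that comes to 16.6 kcal/mol above the separated molecules, in electronic energy at B3LYP-D3(BJ)/def2-TZVP//B3LYP-D3(BJ)/def2-SVP in the gas phase. For the two ends of the step, this single point has a reaction energy of -26.1 kcal/mol between the separate, relaxed molecules of the two sides, in electronic energy at B3LYP-D3(BJ)/def2-TZVP//B3LYP-D3(BJ)/def2-SVP in the gas phase. Against the starting level, from B3LYP-D3(BJ)/def2-SVP to B3LYP-D3(BJ)/def2-TZVP//B3LYP-D3(BJ)/def2-SVP the barrier, counted from the separated molecules, rises by 4.4 kcal/mol; both barriers are in electronic energy in the gas phase.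

Last, keep that basis set and change the functional. Here the saddle point lies at a barrier that comes to 20.7 kcal/mol above the separated molecules, in electronic energy at ωB97X-D/def2-TZVP//B3LYP-D3(BJ)/def2-SVP in the gas phase. The two ends of the step are separated by a reaction energy of -32.9 kcal/mol between the separate, relaxed molecules of the two sides, in electronic energy at ωB97X-D/def2-TZVP//B3LYP-D3(BJ)/def2-SVP in the gas phase. Against the starting level again, from B3LYP-D3(BJ)/def2-SVP to ωB97X-D/def2-TZVP//B3LYP-D3(BJ)/def2-SVP the barrier, counted from the separated molecules, rises by 8.5 kcal/mol; both barriers are in electronic energy in the gas phase.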